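Take first only what the drawings settle. The ethoxy member is `CCO[C:7]1=[CH:3][CH:5]=[CH:2][C:6](C)(C)[S:9]1>>CCO[C:7](/[CH:3]=[CH:5]\[CH:2]=[C:6](C)C)=[S:9]`, and the methyl member is `C[C:7]1=[CH:3][CH:5]=[CH:2][C:6](C)(C)[S:9]1>>C[C:7](/[CH:3]=[CH:5]\[CH:2]=[C:6](C)C)=[S:9]`. In both, S9 is bonded to C6, which bears two methyl groups, and to C7, which bears the group that varies. S9-C6 breaks, the ring opens to a chain, C3-C7 and C2-C5 drop to single bonds, and C3-C5, C2-C6 and S9-C7 rise to double bonds. The varied group therefore stands one atom away from the breaking bond, on the carbon that ends with the double bond to sulfur.

What would a change at that carbon be expected to do? The forecaster reasoned that a lone pair on the ethoxy oxygen could donate into the developing carbon-sulfur double bond at C7. The forecaster argued that a methyl group would be unable to do this. The forecaster assumed that the transition state would already carry part of that double bond. The forecaster concluded that the ethoxy member would have the lower barrier, and it guessed a size for the gap.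

Now the barriers. The setting, unless another is named: electronic energy, ωB97M-V/def2-TZVP//B3LYP-D3(BJ)/def2-SVP, the gas phase, with a barrier measured from the reactant at its lowest located minimum. The blind forecast that the ethoxy member would have the lower barrier holds: the barrier in electronic energy above the reactant at its lowest located minimum at ωB97M-V/def2-TZVP//B3LYP-D3(BJ)/def2-SVP in the gas phase for the methyl member, 32.3 kcal/mol, is higher than that for the ethoxy member, 25.4 kcal/mol. How wide is the space between them? The barrier in electronic energy above the reactant at its lowest located minimum at ωB97M-V/def2-TZVP//B3LYP-D3(BJ)/def2-SVP in the gas phase of the methyl member lies 6.9 kcal/mol above that of the ethoxy member. The blind forecast of 3.0 kcal/mol for the gap by which the ethoxy member would lie below the other, both barriers taken in electronic energy above the reactant at its lowest located minimum at ωB97M-V/def2-TZVP//B3LYP-D3(BJ)/def2-SVP in the gas phase, came out 3.9 kcal/mol too small.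

Behind these barriers stand two saddle points, and the drawings leave them open. What has to be known there is the state of S9-C6, the one bond drawn as breaking. In the optimised structures, S9-C6 at the transition state of the methyl member, 2.65 Å, is longer than that bond at the transition state of the ethoxy member, 2.46 Å. A length leaves open how much of the bond has gone. Bond orders are Wiberg bond orders in the IAO basis, at B3LYP-D3(BJ)/def2-SVP. The share of its change in bond order that S9-C6 has made at the transition state of the methyl member, 74%, is larger than that at the transition state of the ethoxy member, 60%. The transition state is late in both members.

And where does each step end, once the chain is open? The reaction energy in electronic energy between the reactant and the product, each at its lowest located minimum at ωB97M-V/def2-TZVP//B3LYP-D3(BJ)/def2-SVP in the gas phase for the ethoxy member, 5.5 kcal/mol, is lower than that for the methyl member, 19.7 kcal/mol. What do the barriers come to at the level used for the geometries? The barrier in electronic energy above the reactant at its lowest located minimum at B3LYP-D3(BJ)/def2-SVP in the gas phase for the ethoxy member, 16.4 kcal/mol, is lower than that for the methyl member, 24.4 kcal/mol.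

Does the S9-C6 distance at the transition state go along with the barrier in this pair?

In this pair the lower barrier in electronic energy above the reactant at its lowest located minimum at ωB97M-V/def2-TZVP//B3LYP-D3(BJ)/def2-SVP in the gas phase goes with the shorter S9-C6 distance at the transition state.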